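Start with what the drawing settles: `N#C[C:4]#[C:6]C#N.C1CO[BH:5]O1>>N#C/[C:4](=[CH:6]\C#N)[B:5]1OCCO1`. The two carbon atoms of the triple bond, C4 and C6, each carry a cyano group. B5 carries H5 and two ring oxygen atoms. The ring of the borane has five members. The step drawn here, read from left to right, is a hydroboration of an alkyne by a free monomeric borane, boron and hydrogen adding to one side over four centres. As drawn, C4-B5 and C6-H5 form and B5-H5 breaks, while the link between C4 and C6 is triple on the left and double on the right.

A sceptic now asks what "the barrier" of this step is. Which kind of energy is meant, counted from where, and computed how? One saddle point can carry several numbers, and each has to be named before it is quoted. Unless something else is named, an energy here is an electronic energy at ωB97M-V/def2-TZVP on geometries from B3LYP-D3(BJ)/def2-SVP in the gas phase and a barrier is counted from the separated molecules. Under that convention the step has a barrier that comes to 41.6 kcal/mol above the separated molecules, in electronic energy at ωB97M-V/def2-TZVP//B3LYP-D3(BJ)/def2-SVP in the gas phase.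

Is that bare number the whole answer? Zero-point energy is the next thing to ask about. Once it is counted, the step carries a barrier that comes to 41.1 kcal/mol above the separated molecules, in electronic energy with zero-point energy at ωB97M-V/def2-TZVP//B3LYP-D3(BJ)/def2-SVP in the gas phase.

Then comes the enthalpy of activation. The enthalpy of activation is the difference in enthalpy between the saddle point and the separated molecules, with zero-point and thermal energy and the pressure-volume term included. For this saddle point the calculation has a barrier that comes to 40.6 kcal/mol above the separated molecules, in enthalpy at ωB97M-V/def2-TZVP//B3LYP-D3(BJ)/def2-SVP in the gas phase.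

And the free energy? Here the step comes out with a barrier that comes to 51.3 kcal/mol above the separated molecules, in free energy (harmonic, 1 atm) at ωB97M-V/def2-TZVP//B3LYP-D3(BJ)/def2-SVP in the gas phase. What of the low modes? Handled separately, they give a barrier that comes to 51.6 kcal/mol above the separated molecules, in free energy (low modes after Grimme, 1 atm) at ωB97M-V/def2-TZVP//B3LYP-D3(BJ)/def2-SVP in the gas phase. Does the standard state matter as well? Changing it brings a barrier that comes to 49.4 kcal/mol above the separated molecules, in free energy (harmonic, 1 M) at ωB97M-V/def2-TZVP//B3LYP-D3(BJ)/def2-SVP in the gas phase. With the low modes handled as above, the same state brings a barrier that comes to 49.7 kcal/mol above the separated molecules, in free energy (low modes after Grimme, 1 M) at ωB97M-V/def2-TZVP//B3LYP-D3(BJ)/def2-SVP in the gas phase.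

One doubt remains: what do other levels make of the same structures? One set of structures, the saddle point and the minima on both sides as optimised at B3LYP-D3(BJ)/def2-SVP, gives a barrier in electronic energy above the separated molecules in the gas phase of 40.4 kcal/mol at B3LYP-D3(BJ)/def2-SVP, 34.0 kcal/mol at PBE0-D3(BJ)/def2-SVP, 42.4 kcal/mol at ωB97X-D/6-311+G(d,p), 38.7 kcal/mol at ωB97X-D/def2-SVP and 41.6 kcal/mol at ωB97M-V/def2-TZVP. Which way does each one move, set against the level that made the geometries? With B3LYP-D3(BJ)/def2-SVP as the reference, PBE0-D3(BJ)/def2-SVP//B3LYP-D3(BJ)/def2-SVP gives a barrier, counted from the separated molecules, that is 6.4 kcal/mol lower, in electronic energy in the gas phase. Next, with B3LYP-D3(BJ)/def2-SVP as the reference, ωB97X-D/def2-SVP//B3LYP-D3(BJ)/def2-SVP gives a barrier, counted from the separated molecules, that is 1.7 kcal/mol lower, in electronic energy in the gas phase. Finally, with B3LYP-D3(BJ)/def2-SVP as the reference, ωB97X-D/6-311+G(d,p)//B3LYP-D3(BJ)/def2-SVP gives a barrier, counted from the separated molecules, that is 2.0 kcal/mol higher, in electronic energy in the gas phase.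

Where does the step lead?

The step has a reaction energy of -52.3 kcal/mol between the minima at the two ends of the path, in electronic energy at ωB97M-V/def2-TZVP//B3LYP-D3(BJ)/def2-SVP in the gas phase. The same step carries a reaction energy of -48.7 kcal/mol between the minima at the two ends of the path, in electronic energy at B3LYP-D3(BJ)/def2-SVP in the gas phase.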